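`FC(F)(F)[C:2]#[N+:1][N-:6]c1ccccc1.Cl[C:9]#[CH:7]`

Two bonds have to be made: C2-C9 and N6-C7. No bond has to break outright. I write the reaction out: `FC(F)(F)[C:2]#[N+:1][N-:6]c1ccccc1.Cl[C:9]#[CH:7]>>FC(F)(F)[c:2]1[n:1][n:6](-c2ccccc2)[cH:7][c:9]1Cl`. The step drawn here, read from left to right, is a 1,3-dipolar cycloaddition of a nitrile imine to an alkyne.

I start on the left. C2 carries the trifluoromethyl group and stands in a triple bond to N1. N1 carries the plus charge. N6 carries the minus charge and the phenyl ring. That gives me a chain of three atoms: C2, N1, N6. C2 and N6 are its two ends.

Now the other partner. C9 carries the chlorine. C7 carries the hydrogen. A triple bond joins them, and they are the two ends of this molecule.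

Next I match the ends. C2 goes to C9, the carbon with the chlorine. N6 goes to C7, the carbon with the hydrogen. So a ring closes. I count its atoms in the drawn product: C2, N1, N6, C7, C9. That makes five. The trifluoromethyl group stays on C2, the phenyl ring on N6, the chlorine on C9 and the hydrogen on C7. The drawn product carries no formal charges on N1 or N6. That settles the structures.

Before I walk the path, I fix my terms. Unless something else is named, an energy here is an electronic energy at B3LYP-D3(BJ)/def2-SVP in the gas phase and a barrier is counted from the complex of the two partners. Also, bond orders are Wiberg bond orders in the IAO basis.

Where does the transition state lie? The transition state is reached at 18% of the stretch of the path in which the bonds change.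

I go to that point and look at the atom pairs C2, C9 and N6, C7. 18% into the stretch of the path in which the bonds change, the electronic energy at B3LYP-D3(BJ)/def2-SVP in the gas phase stands at 10.5 kcal/mol above the complex of the two partners; C2-C9 is 2.31 Å long (bond order 0.22), N6-C7 is 2.49 Å long (0.16).

How high is the barrier? The calculation gives a barrier that comes to 10.5 kcal/mol in electronic energy above the complex of the two partners at B3LYP-D3(BJ)/def2-SVP in the gas phase. The same structure carries a barrier that comes to 12.9 kcal/mol in electronic energy above the complex of the two partners at ωB97M-V/def2-TZVP//B3LYP-D3(BJ)/def2-SVP in the gas phase.

Is this transition state early or late? At the transition state the two forming bonds stand, on average, at 15% of their change in bond order; under 40% counts as early and over 60% as late, so it is early; the per cent of the stretch measures something else, the place on the way.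

I note the shape of the whole route now. The path has a single stage.

I walk on and check C2-C9 and N6-C7 again. 49% into the stretch of the path in which the bonds change, the electronic energy at B3LYP-D3(BJ)/def2-SVP in the gas phase stands at 9.4 kcal/mol below the complex of the two partners; C2-C9 is 1.84 Å long (bond order 0.76), N6-C7 is 2.21 Å long (0.54).

I note that the point at 49% of that stretch is not the path's end: its energy stands 101.1 kcal/mol above the minimum at the product end of the path. The whole path carries a reaction energy that comes to -110.5 kcal/mol in electronic energy between the minima at the two ends of the path at B3LYP-D3(BJ)/def2-SVP in the gas phase.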